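`C[C:2](C#N)=[N+:1]=[N-:9].C/[N:5]=[CH:6]/CC(F)F`

The diazo carbon C2 of `C[C:2](C#N)=[N+:1]=[N-:9]` bears a methyl group and a cyano group. It is joined to N1, which carries the formal positive charge, while the terminal N9 carries the formal negative charge. In the imine `C/[N:5]=[CH:6]/CC(F)F`, N5 bears a methyl group, and C6 bears a hydrogen and a two-carbon chain that ends in two fluorine atoms. The cyano group thus stands directly on one reacting carbon, and the fluorines stand on the carbon two bonds away from the other. The step as drawn is `C[C:2](C#N)=[N+:1]=[N-:9].C/[N:5]=[CH:6]/CC(F)F>>C[C@:2]1(C#N)[N:1]=[N:9][N:5](C)[C@@H:6]1CC(F)F`. As drawn, from left to right, this step is a 1,3-dipolar cycloaddition of a diazo compound to an imine.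

Read from the drawing, C2-C6 is a new bond between the cyano-bearing carbon and the imine carbon. N9-N5 is a new bond between the terminal nitrogen of the diazo group and the imine nitrogen. C2-N1 drops to a single bond, and C6-N5 drops to a single bond. The product is thus a five-membered ring of C2, N1, N9, N5 and C6, in which N1 and N9 are joined by a double bond and C2 and C6 each hold four substituents. At the saddle point, the reacting atoms form a ring of five atoms.

The saddle point and the minima on both sides were optimised at B3LYP-D3(BJ)/def2-SVP in the gas phase, and that level is the geometry's own. Every other level in this discussion is a single point on those geometries. How high is the barrier at the level that located the saddle point? How far does the number differ at each other level, on the same structures? What is the reaction energy at each? These questions concern this one saddle point and these levels, and they are taken up level by level.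

For the rest of this discussion, energies are given in electronic energy at B3LYP-D3(BJ)/def2-SVP in the gas phase and a barrier is counted from the separated molecules, unless something else is named. The reference for all that comes next is a 16.2 kcal/mol barrier at B3LYP-D3(BJ)/def2-SVP in the gas phase, in electronic energy, above the separated molecules. The product side comes out at a -21.2 kcal/mol reaction energy at B3LYP-D3(BJ)/def2-SVP in the gas phase, in electronic energy, between the separate, relaxed molecules of the two sides.

Now the single points, taken one functional after another and then one basis set after another. The first of them yield an 18.6 kcal/mol barrier at M06-2X/6-311+G(d,p)//B3LYP-D3(BJ)/def2-SVP in the gas phase, in electronic energy, above the separated molecules. The same single points yield a -23.7 kcal/mol reaction energy at M06-2X/6-311+G(d,p)//B3LYP-D3(BJ)/def2-SVP in the gas phase, in electronic energy, between the separate, relaxed molecules of the two sides. In electronic energy in the gas phase, the change from B3LYP-D3(BJ)/def2-SVP to M06-2X/6-311+G(d,p)//B3LYP-D3(BJ)/def2-SVP raises the barrier, counted from the separated molecules, by 2.4 kcal/mol.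

The next single points keep the basis set of the previous ones and take a different functional. They yield a 20.0 kcal/mol barrier at ωB97X-D/6-311+G(d,p)//B3LYP-D3(BJ)/def2-SVP in the gas phase, in electronic energy, above the separated molecules. For the reaction, the figure is a -25.1 kcal/mol reaction energy at ωB97X-D/6-311+G(d,p)//B3LYP-D3(BJ)/def2-SVP in the gas phase, in electronic energy, between the separate, relaxed molecules of the two sides. In electronic energy in the gas phase, the change from B3LYP-D3(BJ)/def2-SVP to ωB97X-D/6-311+G(d,p)//B3LYP-D3(BJ)/def2-SVP raises the barrier, counted from the separated molecules, by 3.8 kcal/mol.

The last single points keep that functional and take the basis set of the geometry's own level. These come to a 19.0 kcal/mol barrier at ωB97X-D/def2-SVP//B3LYP-D3(BJ)/def2-SVP in the gas phase, in electronic energy, above the separated molecules. Their counterpart for the reaction is a -28.3 kcal/mol reaction energy at ωB97X-D/def2-SVP//B3LYP-D3(BJ)/def2-SVP in the gas phase, in electronic energy, between the separate, relaxed molecules of the two sides. In electronic energy in the gas phase, the change from B3LYP-D3(BJ)/def2-SVP to ωB97X-D/def2-SVP//B3LYP-D3(BJ)/def2-SVP raises the barrier, counted from the separated molecules, by 2.8 kcal/mol.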